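What sits on the reacting atoms? In `C[S:6]c1ccccc1F` the sulfur S6 carries a methyl group and a benzene ring, with a fluorine on the ring carbon next to the one bonded to S6. In `C[C:4](=[O:2])[O:8][OH:9]` the end oxygen O9 carries H9 and is bonded to O8. O8 is bonded to C4, which also carries O2 and a methyl group.

The whole step as drawn is `C[S:6]c1ccccc1F.C[C:4](=[O:2])[O:8][OH:9]>>C[S@:6](c1ccccc1F)=[O:9].C[C:4]([OH:2])=[O:8]`. Comparing the two sides, S6-O9 forms and H9-O2 forms, while O9-H9 and O9-O8 break. In the drawing, C4-O2 drops to a single bond and O8-C4 rises to a double bond.

The step drawn here, read from left to right, is an oxidation of a sulfide or thiophene at sulfur by a peracid. The barrier is computed for the neutral sulfide and the neutral peracid in the gas phase, so it gives no rate, and this step alone does not show how a sulfide compares with its sulfoxide.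

The saddle point and the minima on both sides were optimised at B3LYP-D3(BJ)/def2-SVP. Every other level here is a single point on those structures. What has to be known, then? How high is the barrier at each level, and how far does each single point stand from the geometry's own level?

Here the level is B3LYP-D3(BJ)/def2-SVP in the gas phase, energies are told in electronic energy and a barrier is measured from the separated molecules, save where something else is named. The calculation begins with a barrier that comes to 5.1 kcal/mol above the separated molecules, in electronic energy at B3LYP-D3(BJ)/def2-SVP in the gas phase.

Now the single points. Two of them differ only in basis set. The first of this pair yields a barrier that comes to 19.0 kcal/mol above the separated molecules, in electronic energy at M06-2X/6-31G(d)//B3LYP-D3(BJ)/def2-SVP in the gas phase. The second yields a barrier that comes to 19.7 kcal/mol above the separated molecules, in electronic energy at M06-2X/def2-TZVP//B3LYP-D3(BJ)/def2-SVP in the gas phase. Two further levels remain, each with a functional of its own. One of them brings a barrier that comes to 16.6 kcal/mol above the separated molecules, in electronic energy at ωB97M-V/def2-TZVP//B3LYP-D3(BJ)/def2-SVP in the gas phase. The other brings a barrier that comes to 14.4 kcal/mol above the separated molecules, in electronic energy at ωB97X-D/6-311+G(d,p)//B3LYP-D3(BJ)/def2-SVP in the gas phase.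

What of the energy of the whole step, taken in the same order? The geometry's own level yields a -30.2 kcal/mol reaction energy between the separate, relaxed molecules of the two sides, in electronic energy at B3LYP-D3(BJ)/def2-SVP in the gas phase. The pair of single points gives a -30.5 kcal/mol reaction energy between the separate, relaxed molecules of the two sides, in electronic energy at M06-2X/6-31G(d)//B3LYP-D3(BJ)/def2-SVP in the gas phase, and then a -43.2 kcal/mol reaction energy between the separate, relaxed molecules of the two sides, in electronic energy at M06-2X/def2-TZVP//B3LYP-D3(BJ)/def2-SVP in the gas phase. The remaining two levels give a -43.5 kcal/mol reaction energy between the separate, relaxed molecules of the two sides, in electronic energy at ωB97M-V/def2-TZVP//B3LYP-D3(BJ)/def2-SVP in the gas phase, and then a -34.2 kcal/mol reaction energy between the separate, relaxed molecules of the two sides, in electronic energy at ωB97X-D/6-311+G(d,p)//B3LYP-D3(BJ)/def2-SVP in the gas phase.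

Back to the saddle point, and to the size of each shift in the barrier. For the first single point, with B3LYP-D3(BJ)/def2-SVP as the reference, M06-2X/6-31G(d)//B3LYP-D3(BJ)/def2-SVP gives a barrier, counted from the separated molecules, that is 13.9 kcal/mol higher, in electronic energy in the gas phase. For the second, with B3LYP-D3(BJ)/def2-SVP as the reference, M06-2X/def2-TZVP//B3LYP-D3(BJ)/def2-SVP gives a barrier, counted from the separated molecules, that is 14.6 kcal/mol higher, in electronic energy in the gas phase. For the third, with B3LYP-D3(BJ)/def2-SVP as the reference, ωB97M-V/def2-TZVP//B3LYP-D3(BJ)/def2-SVP gives a barrier, counted from the separated molecules, that is 11.5 kcal/mol higher, in electronic energy in the gas phase. For the fourth, with B3LYP-D3(BJ)/def2-SVP as the reference, ωB97X-D/6-311+G(d,p)//B3LYP-D3(BJ)/def2-SVP gives a barrier, counted from the separated molecules, that is 9.3 kcal/mol higher, in electronic energy in the gas phase.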